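Take the ring of six reacting atoms in `FC(F)(F)[C:5]([CH:1]=[CH2:4])=[CH2:9].c1cc(C[CH:6]=[O:8])ccn1>>FC(F)(F)[C:5]1=[CH:1][CH2:4][C@@H:6](Cc2ccncc2)[O:8][CH2:9]1`: C4, C1, C5 and C9 come from the diene `[CH2:4]=[CH:1][C:5](=[CH2:9])C(F)(F)F`, while C6 and O8 come from the aldehyde `[O:8]=[CH:6]Cc1ccncc1`. Two bonds form across this ring: C4-C6 forms at one end of the diene, and C9-O8 forms at the other. The carbonyl bond C6-O8 drops to a single bond. C4-C1 and C5-C9 drop to single bonds as well, and C1-C5 rises to a double bond. The product `FC(F)(F)[C:5]1=[CH:1][CH2:4][C@@H:6](Cc2ccncc2)[O:8][CH2:9]1` is a six-membered ring holding one oxygen, with its double bond between C5 and C1.

Now the one change. In that diene C5 carries a trifluoromethyl group; in `[CH2:4]=[CH:1][C:5](=[CH2:9])Br` the same carbon carries a bromine atom. The aldehyde partner is the same in both reactions. C5 belongs to neither forming bond. It stands right next to C9, an atom that gains a bond, and C1 lies between C5 and C4, the other diene atom that gains one.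

That leaves three plain questions for a chemist choosing between these two dienes. What does swapping the group do to the barrier? Does the swap shift the balance between the bond at the neighbouring carbon and the bond at the other end of the diene? And where does each reaction finish?

Start with the energies. Here the level is ωB97M-V/def2-TZVP//B3LYP-D3(BJ)/def2-SVP in the gas phase, energies are told in electronic energy and a barrier is measured from the separated molecules, save where something else is named. The members are compared by their exo transition states, and the endo ones are left out. Setting the two dienes side by side, from the bromo member to the trifluoromethyl member the barrier in electronic energy above the separated molecules at ωB97M-V/def2-TZVP//B3LYP-D3(BJ)/def2-SVP in the gas phase goes down by 2.7 kcal/mol, from 25.4 kcal/mol to 22.7 kcal/mol.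

Next come the two transition states. The bond to check is C9-O8, at the carbon beside the group, and then C4-C6. Progress along a bond needs a yardstick, and bond orders are Wiberg bond orders in the IAO basis, at B3LYP-D3(BJ)/def2-SVP. With both bonds in view, the two members are about the same in the mean share of their change in bond order that the two forming bonds have made, the share of its change in bond order that C4-C6 has made, the share of its change in bond order that C9-O8 has made and the synchronicity, all at the transition state. As for the position along the path, the transition state is central in both members.

Each reaction finishes at its own ring product, the bromine or the trifluoromethyl group still sitting on C5. At that end of the path, the reaction energy in electronic energy between the separate, relaxed molecules of the two sides at ωB97M-V/def2-TZVP//B3LYP-D3(BJ)/def2-SVP in the gas phase for the bromo member, -30.0 kcal/mol, is higher than that for the trifluoromethyl member, -31.5 kcal/mol.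

The two members also have barriers from the geometry calculation: the barrier in electronic energy above the separated molecules at B3LYP-D3(BJ)/def2-SVP in the gas phase for the trifluoromethyl member, 17.1 kcal/mol, is lower than that for the bromo member, 19.4 kcal/mol.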